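Note to self, on what "the barrier" means for one saddle point. Bonds to make in `CO[c:8]1[cH:9][cH:6]o[cH:7]1.Fc1ccccc1C[CH:2]=[O:1]>>CO[C:8]1=[CH:9][C@H:6]2O[C@@H:7]1[C@@H:2](Cc1ccccc1F)[O:1]2`: C7-C2 and C6-O1. Neither exists on the left, and nothing is drawn as breaking outright.

The step drawn here, read from left to right, is a hetero-Diels-Alder reaction of a diene with a heterodienophile.

Reading the labels: the five-membered furan ring has its oxygen between C6 and C7, the methoxy group stands on C8, and C9 is the remaining ring carbon, joined to C6 and C8. The aldehyde carbon C2 carries a methylene that leads to an ortho-fluorophenyl ring, and O1 is its carbonyl oxygen. In the drawn product, C2-O1 drops to a single bond, C7-C8 and C9-C6 drop to single bonds, and C8-C9 rises to a double bond. C6 and C7 remain joined through the ring oxygen, so the product is bicyclic, with those two carbons as bridgeheads. At the transition state the reacting atoms C7, C2, O1, C6, C9 and C8 form a ring of six atoms, and the shape is endo.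

So how high is this barrier? Counted from where? And how far does the number move when the same structures go to other levels?

To pin down the convention: unless something else is named, barriers are counted from the separated molecules and given in electronic energy, in the gas phase, at ωB97M-V/def2-TZVP//B3LYP-D3(BJ)/def2-SVP. In the calculation the saddle point stands at a barrier of 17.8 kcal/mol at ωB97M-V/def2-TZVP//B3LYP-D3(BJ)/def2-SVP in the gas phase, in electronic energy, above the separated molecules.

The minimum at the reactant end of the path is a starting point of its own. The two partners form a complex there, and from it the climb comes out as a barrier of 23.4 kcal/mol at ωB97M-V/def2-TZVP//B3LYP-D3(BJ)/def2-SVP in the gas phase, in electronic energy, above the complex of the two partners.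

How far apart do the two zeros lie? Counted from the complex of the two partners the barrier in electronic energy at B3LYP-D3(BJ)/def2-SVP in the gas phase is 8.7 kcal/mol higher than counted from the separated molecules. One caution: in a basis of this size each partner borrows the other's basis functions once the two are close, which lowers the complex and the transition state by a few kcal/mol against the separated molecules (basis-set superposition).

Now keep the geometries and change the method. On the geometries optimised at B3LYP-D3(BJ)/def2-SVP, the saddle point's and those of the minima on both sides, the barrier in electronic energy above the separated molecules in the gas phase comes to 15.2 kcal/mol at B3LYP-D3(BJ)/def2-SVP, 13.6 kcal/mol at B3LYP-D3(BJ)/6-31G(d), 19.5 kcal/mol at B3LYP-D3(BJ)/def2-TZVP, 18.0 kcal/mol at ωB97X-D/6-311+G(d,p) and 17.8 kcal/mol at ωB97M-V/def2-TZVP.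

Next, each comparison against the level of the geometries, one at a time. From B3LYP-D3(BJ)/def2-SVP to B3LYP-D3(BJ)/6-31G(d)//B3LYP-D3(BJ)/def2-SVP the barrier, counted from the separated molecules, falls by 1.6 kcal/mol; both barriers are in electronic energy in the gas phase. From B3LYP-D3(BJ)/def2-SVP to B3LYP-D3(BJ)/def2-TZVP//B3LYP-D3(BJ)/def2-SVP the barrier, counted from the separated molecules, rises by 4.3 kcal/mol; both barriers are in electronic energy in the gas phase. From B3LYP-D3(BJ)/def2-SVP to ωB97X-D/6-311+G(d,p)//B3LYP-D3(BJ)/def2-SVP the barrier, counted from the separated molecules, rises by 2.8 kcal/mol; both barriers are in electronic energy in the gas phase.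

Where does the step lead? The path has a 6.5 kcal/mol reaction energy at B3LYP-D3(BJ)/def2-SVP in the gas phase, in electronic energy, between the minima at the two ends of the path. The step also has a 0.0 kcal/mol reaction energy at ωB97M-V/def2-TZVP//B3LYP-D3(BJ)/def2-SVP in the gas phase, in electronic energy, between the minima at the two ends of the path.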